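In `F[Si:4](F)(F)[CH2:5]/[CH:6]=[CH:1]/c1ccncc1>>F[Si:4](F)(F)[C@H:1](c1ccncc1)[CH:6]=[CH2:5]`, the bond Si4-C1 forms and the bond Si4-C5 breaks, and the silicon atom Si4 passes from one end of the carbon chain C5, C6, C1 to the other. The reaction is an isomerisation of one molecule. The reactant is a silane in which Si4 bears three fluorines and the methylene carbon C5. C5 is bonded to C6, and C6 is joined by a double bond to C1; C6 and C1 each carry one hydrogen. C1 also bears a pyridine ring, attached through the ring carbon opposite the ring nitrogen. Along the chain, C5-C6 rises to a double bond and C6-C1 drops to a single bond. In the product, C1 is a stereocentre, drawn with one configuration, that bears Si4, one hydrogen, the pyridine ring and C6, and C5 is a methylene end with no bond to silicon.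

We have computed 34 reactions of this reaction's class ourselves and counted them into a card (a summary in numbers, counted over reactions of one class); as drawn, each of them is a 1,3-silyl shift of an allylsilane; they all start from an allylsilane with an (E) group at position 3 and three fluorines on silicon. Measured from the minimum at the reactant end of the path, every barrier here is an electronic energy at ωB97M-V/def2-TZVP//B3LYP-D3(BJ)/def2-SVP in the gas phase. On the card the middle eight tenths of the barriers run from 44.6 kcal/mol to 50.2 kcal/mol, around a median of 47.0 kcal/mol. The card's test on itself: each member is left out in turn and given the median of the others; the mean absolute error is 1.5 kcal/mol, and 71% of the estimates lie within two kcal/mol. Estimated from the other members alone, this reaction's barrier is 47.0 kcal/mol. Computed, this reaction's barrier comes to 46.9 kcal/mol. Of the card's barriers eight in ten fill a range, and this one lies inside it. The estimate came out 0.1 kcal/mol too high, a miss smaller than the card's mean error of 1.5 kcal/mol. At the saddle point, eight of ten of the card's reactions show Si4-C1 at 2.14 Å to 2.20 Å; estimate 2.18 Å, calculation 2.19 Å; eight of ten of the card's reactions show Si4-C5 at 2.15 Å to 2.23 Å; estimate 2.21 Å, calculation 2.22 Å.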